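The forecaster saw the two drawn structures, the list of bonds that change, and the method that was to be applied. It saw no energy, no distance and no bond order. The reactant is `N/N=C(\N)[C@@H](O)C=O` and the product is `N/C(=C\O)N(N)C=O`; with labels the step reads `N/[N:6]=[C:9](\N)[C@@H:1](O)[CH:4]=O>>N[N:6]([CH:4]=O)/[C:9](N)=[CH:1]/O`.

What happens can be read off the drawings. C4 is the carbon of the formyl group, and it sits on C1, the carbon that bears the hydroxy group. C1 is joined to C9, which carries an amino group and is doubly bonded to N6. In the product the formyl group stands on N6. So C4-N6 forms and C1-C4 breaks. C1-C9 rises to a double bond, and C9-N6 drops to a single bond. The atoms C1, C9, N6 and C4 make a ring of four atoms at the transition state.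

How high would the climb be? The forecaster reasoned that a shift through so tight a ring should be costly. It thought that the formyl carbon would attract the nitrogen, and that this pull would take something off the cost. It also expected the hydroxy and amino groups to support the growing double bond while the old carbon-carbon bond gave way.

How would the saddle point look? The forecaster pictured both partial bonds as long and roughly balanced. It expected the new bond to nitrogen to be the shorter of the two, since the attack on the formyl carbon was thought to run slightly in front. The forecaster concluded that the transition state would be central.

Now the geometry. The calculation gives 1.56 Å for C4-N6 and 2.05 Å for C1-C4 at the transition state. For reference, the old bond starts from a C1-C4 distance of 1.52 Å at the reactant end of the path, and the new one ends at a C4-N6 distance of 1.37 Å at the product end of the path. The saddle point has a single imaginary frequency of 386i cm-1.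

How far have the bonds changed there? A word on the measure: the bond orders are of Wiberg's kind, in the IAO basis and the charges are IAO charges, at B3LYP-D3(BJ)/def2-SVP. By that measure C4-N6 stands at 64% of its change in bond order at the transition state, and C1-C4 stands at 57% of its change in bond order. The calculation also finds that on average the two forming and breaking bonds stand at 60% of their change in bond order.

Then the energy, with its convention: unless something else is named, an energy here is an electronic energy at ωB97M-V/def2-TZVP on geometries from B3LYP-D3(BJ)/def2-SVP in the gas phase, and a barrier is counted from the minimum at the reactant end of the path. The calculation gives a barrier of 45.3 kcal/mol in electronic energy above the minimum at the reactant end of the path at ωB97M-V/def2-TZVP//B3LYP-D3(BJ)/def2-SVP in the gas phase. Across the whole step it gives a reaction energy of 2.1 kcal/mol in electronic energy between the minima at the two ends of the path at ωB97M-V/def2-TZVP//B3LYP-D3(BJ)/def2-SVP in the gas phase.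

The verdicts follow, item by item. On the new bond: the blind forecast of 1.95 Å for C4-N6 at the transition state came out 0.39 Å too long. On the old bond: the forecast of 2.05 Å for C1-C4 came out exactly right, which counts as a hit. On the place of the saddle point along the path: the blind forecast that the transition state would be central does not hold: the saddle point is late. On the height of the climb: the blind forecast of 37.0 kcal/mol for the barrier in electronic energy above the minimum at the reactant end of the path at ωB97M-V/def2-TZVP//B3LYP-D3(BJ)/def2-SVP in the gas phase came out 8.3 kcal/mol too low.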